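Bonds to make and break, as drawn in `F[C:3]([C+](Cl)[CH:8]=[CH2:6])=[CH2:9]>>F[C:3]1=C(Cl)[CH+:8][CH2:6][CH2:9]1`: C6-C9 is the one bond to make, and the bonds to give way are the double bonds C6-C8 and C3-C9, each of which drops to a single bond.

The step drawn here, read from left to right, is a 4 pi electrocyclic ring closure of a pentadienyl cation.

Now the reactant atom by atom. It is an open chain of five carbons, running C9, C3, an unlabelled carbon, C8, C6. C9 and C3 are joined by a double bond, and so are C8 and C6. The unlabelled carbon in the middle of the chain carries a chlorine and, as drawn, the formal positive charge. C3 carries a fluorine and C8 carries one hydrogen. C9 and C6 are the two methylene ends of the chain, with two hydrogens each and nothing else on them.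

So the two halves of the chain differ as drawn. The C9 end is attached to the fluorine-bearing C3, while the C6 end is attached to C8, which has only its hydrogen. The chlorine stands at the centre, between C3 and C8.

In the product, C6-C9 closes a ring of five carbons, and the molecule has no open chain left. C6 and C9 are now neighbouring ring methylenes. C3 keeps its fluorine and is drawn with a double bond to the chlorine-bearing carbon. The formal positive charge now stands on C8, which keeps its one hydrogen.

Both barriers are electronic energies in the gas phase, counted from the reactant at its lowest located minimum, on geometries from B3LYP-D3(BJ)/def2-SVP.

From M06-2X/def2-TZVP to ωB97M-V/def2-TZVP this step's barrier goes from 12.1 kcal/mol to 10.9 kcal/mol: by -1.2 kcal/mol.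

Over 188 steps of the class, computed alike, that change has a median of -1.2 kcal/mol; its middle eight tenths run from -1.7 kcal/mol to -0.8 kcal/mol: this step lies inside that span.

The barrier at M06-2X/def2-TZVP with the class's median added came within 0.5 kcal/mol of the barrier at ωB97M-V/def2-TZVP in eight of ten or more of these steps: allow for as much on a next step of the class.

For this step the sum is 10.9 kcal/mol and the barrier at ωB97M-V/def2-TZVP 10.9 kcal/mol: 0.0 kcal/mol apart, within the allowance; without the median added the miss is 1.2 kcal/mol; this step is itself among the 188 steps counted.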